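The question: for the step `COC(=O)[N-:6]/[N+:7](C)=[N:9]/C.FC(F)(F)[C:1]#[CH:3]>>COC(=O)[N:6]1[N:7](C)[N:9](C)[C:1](C(F)(F)F)=[CH:3]1`, how high is the barrier, and what does a change of level of theory do to its value?

Start with the groups on the reacting atoms. In `COC(=O)[N-:6]/[N+:7](C)=[N:9]/C` the nitrogen chain runs N6, N7, N9. N6 carries the formal negative charge and the methoxycarbonyl group, N7 carries the formal positive charge and a methyl group, and N9, at the other end of the chain, carries a methyl group. In `FC(F)(F)[C:1]#[CH:3]` the triple bond joins C1, which bears the trifluoromethyl group, to C3, which bears hydrogen. Two bonds form, N9-C1 and N6-C3. N9-N7 drops to a single bond, C1-C3 is drawn double in the product `COC(=O)[N:6]1[CH:3]=[C:1](C(F)(F)F)[N:9](C)[N:7]1C`, and a ring closes there with N6, N7, N9, C1 and C3 as its five members.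

As drawn, from left to right, this step is a 1,3-dipolar cycloaddition of an azimine to an alkyne.

The saddle point of this step and the minima on both sides were optimised at B3LYP-D3(BJ)/def2-SVP, and at the saddle point the reacting atoms form a ring of five atoms. The other two levels, M06-2X/6-311+G(d,p) and M06-2X/def2-TZVP, are single points on those geometries. What does each of them do to the barrier? How high is the barrier at each level? What is the reaction energy at each?

Barriers are counted from the separated molecules; unless something else is named they are given in electronic energy, in the gas phase, at B3LYP-D3(BJ)/def2-SVP. Take the shifts before the barriers themselves. In electronic energy in the gas phase, the change from B3LYP-D3(BJ)/def2-SVP to M06-2X/6-311+G(d,p)//B3LYP-D3(BJ)/def2-SVP raises the barrier, counted from the separated molecules, by 3.0 kcal/mol. For the second of the single points, in electronic energy in the gas phase, the change from B3LYP-D3(BJ)/def2-SVP to M06-2X/def2-TZVP//B3LYP-D3(BJ)/def2-SVP raises the barrier, counted from the separated molecules, by 6.0 kcal/mol.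

Now the barriers themselves, starting from the level of the geometries and keeping the same order. On the geometries optimised at B3LYP-D3(BJ)/def2-SVP, the saddle point's and those of the minima on both sides, the barrier in electronic energy above the separated molecules in the gas phase comes to 0.7 kcal/mol at B3LYP-D3(BJ)/def2-SVP, 3.7 kcal/mol at M06-2X/6-311+G(d,p) and 6.7 kcal/mol at M06-2X/def2-TZVP.

And when the count starts at the complex of the two partners? The step then has a barrier of 14.3 kcal/mol in electronic energy above the complex of the two partners at B3LYP-D3(BJ)/def2-SVP in the gas phase. Counted from the complex of the two partners the barrier in electronic energy at B3LYP-D3(BJ)/def2-SVP in the gas phase is 13.6 kcal/mol higher than counted from the separated molecules. The depth of the complex is no sharp number here: in a double-zeta basis close partners borrow each other's basis functions, and that lowers both the complex and the transition state by a few kcal/mol against the separated molecules.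

Now the two ends of the step, taken in the same order of levels. The calculation arrives at a reaction energy in electronic energy between the separate, relaxed molecules of the two sides at B3LYP-D3(BJ)/def2-SVP in the gas phase that comes to -71.1 kcal/mol. The first single point yields a reaction energy in electronic energy between the separate, relaxed molecules of the two sides at M06-2X/6-311+G(d,p)//B3LYP-D3(BJ)/def2-SVP in the gas phase that comes to -69.8 kcal/mol. The second yields a reaction energy in electronic energy between the separate, relaxed molecules of the two sides at M06-2X/def2-TZVP//B3LYP-D3(BJ)/def2-SVP in the gas phase that comes to -67.3 kcal/mol.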